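`CC(C)(C)[C:1]([O:8][CH2:6][CH:4]=[CH2:3])=[S:7]>>CC(C)(C)[C:1](=[O:8])[S:7][CH2:3][CH:4]=[CH2:6]`

`c1coc([C:1]([O:8][CH2:6][CH:4]=[CH2:3])=[S:7])c1>>c1coc([C:1](=[O:8])[S:7][CH2:3][CH:4]=[CH2:6])c1`

Each of the two reactions drawn here, read from left to right, is a [3,3] rearrangement of an O-allylic thiono compound to the S-allylic thiolo compound, drawn as one step.

The working part is the same in the tert-butyl member and the 2-furyl member. C1 is double-bonded to the sulfur S7 and single-bonded to the oxygen O8. O8 carries an allyl group: the methylene C6, then C4, then the end methylene C3, with a double bond between C4 and C3. Count along S7, C1, O8, C6, C4 and C3 and you have a chain of six atoms, with S7 and C3 at its two ends. S7-C3 forms and O8-C6 breaks in the same step. C1-O8 rises to a double bond, S7-C1 drops to a single bond, C6-C4 rises to a double bond and C4-C3 drops to a single bond.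

The one thing changed is the group on C1. In the tert-butyl member it is a carbon bearing three methyl groups. In the 2-furyl member it is a five-membered furan ring, attached through the ring carbon next to the ring oxygen. C1 is in the chain, bonded to both S7 and O8, the atoms that gain and lose a bond. Each product is a carbonyl compound with the allyl group on sulfur, attached through C3, and C6 is now the free methylene end.

The energies at both levels rest on the geometries optimised at B3LYP-D3(BJ)/def2-SVP; electronic energy and the gas phase apply to every barrier here; the two barriers have the same kind of zero: the reactant at its lowest located minimum; two barriers that lie 1.0 kcal/mol or less apart count as too close to call.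

At B3LYP/def2-SVP the barrier is 29.6 kcal/mol for the tert-butyl member and 31.0 kcal/mol for the 2-furyl member: the two lie 1.4 kcal/mol apart, and the tert-butyl member has the lower barrier.

The barriers at B3LYP-D3(BJ)/def2-SVP are 27.6 kcal/mol for the tert-butyl member and 28.9 kcal/mol for the 2-furyl member: the tert-butyl member has the lower barrier, by 1.3 kcal/mol.

The change from B3LYP/def2-SVP to B3LYP-D3(BJ)/def2-SVP moves the tert-butyl member's barrier by -2.0 kcal/mol and the 2-furyl member's by -2.1 kcal/mol; taken as the 2-furyl member's barrier less the tert-butyl member's, the gap is +1.4 kcal/mol at B3LYP/def2-SVP and +1.3 kcal/mol at B3LYP-D3(BJ)/def2-SVP, a move of 0.1 kcal/mol.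

Among 143 counted pairs that 121 reactions of the class form, by size, the median move is 2.5 kcal/mol for a barrier and 0.8 kcal/mol for a gap, and eight gaps of ten move by 1.6 kcal/mol or less; where the gap is called at B3LYP/def2-SVP, in 77 pairs, the order holds at B3LYP-D3(BJ)/def2-SVP in 55, turns in 3 and is too close to call in 19; the count takes in this pair too.

Turning to a further pair of the class, the gap at B3LYP-D3(BJ)/def2-SVP is usually found within 1.6 kcal/mol of the gap at B3LYP/def2-SVP; a barrier by itself moves by 2.5 kcal/mol in the median, at least twice as far as a gap (0.8 kcal/mol); these numbers are on the change of level alone, not on how true either level is.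

Worked on this pair: a move of 0.1 kcal/mol, within the allowance of 1.6 kcal/mol; the pair's order holds: the tert-butyl member has the lower barrier at B3LYP/def2-SVP and at B3LYP-D3(BJ)/def2-SVP.

How often such an estimate holds was counted on some computed cases of the class; for further cases it may hold less often.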